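`CC[CH:7]=[N+:1]=[N-:6].C[C:3](C)=[CH2:9]`

Let us put the bonds on the board. Two bonds have to be made: C7-C3 forms, and N6-C9 forms. No bond is broken outright. The partners are `CC[CH:7]=[N+:1]=[N-:6]` and `C[C:3](C)=[CH2:9]`, and what we want to reach is `CC[C@H:7]1[N:1]=[N:6][CH2:9][C:3]1(C)C`.

Now we read the atoms. In the diazo compound, C7 carries the ethyl group and a hydrogen, N1 is the middle nitrogen with the formal positive charge, and N6 is the terminal nitrogen with the formal negative charge. In the alkene, C3 carries the two methyl groups and C9 is the methylene end. C7 goes to the carbon with the two methyl groups, and N6 goes to the methylene end. As drawn, C7-N1 drops to a single bond and C3-C9 drops to a single bond. In the product the formal charges are gone, and C7, N1, N6, C9 and C3 make up a ring of five atoms.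

So we have our questions. Where on the path does the transition state lie? How high is it? Do the two new bonds change together, or one after the other? We leave them open and walk the path from the reactant end.

We need two conventions for that. For the energies: unless something else is named, an energy here is an electronic energy at B3LYP-D3(BJ)/def2-SVP in the gas phase, and a barrier is counted from the complex of the two partners. For the bonds: bond orders are Wiberg bond orders in the IAO basis.

We start near the reactant end and look at the two gaps, from C7 across to C3 and from N6 across to C9. The calculation finds that at 4% of the stretch of the path in which the bonds change the electronic energy at B3LYP-D3(BJ)/def2-SVP in the gas phase is 10.1 kcal/mol above the complex of the two partners, with C7-C3 at 2.69 Å (bond order 0.06), N6-C9 at 2.60 Å (0.06).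

Next we look for the top of the profile. On the question of where it sits, the transition state comes at 40% of the stretch of the path in which the bonds change. By that measure, judged by how far the bond changes have come, the transition state is early. At this point the reacting atoms form a ring of five atoms. Its height comes out as a 19.4 kcal/mol barrier in electronic energy above the complex of the two partners at B3LYP-D3(BJ)/def2-SVP in the gas phase. A single-point energy on the same geometry yields a 21.9 kcal/mol barrier in electronic energy above the complex of the two partners at ωB97M-V/def2-TZVP//B3LYP-D3(BJ)/def2-SVP in the gas phase.

At the top we ask which of the two new bonds has come further. In the computed bond orders, at the transition state, C7-C3 and N6-C9 are about equally far along.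

Does that carry through the rest of the way? We take each new bond and ask where on the path it passes its midpoint. For the carbon-carbon bond, C7-C3 reaches half of its change at 51% of the stretch of the path in which the bonds change. For the nitrogen-carbon bond, N6-C9 reaches half of its change at 53% of that stretch.

Now we go on to the product end and look at the same two distances again, and at the energy there. Close to the end of the stretch, at 96% of the stretch of the path in which the bonds change the electronic energy at B3LYP-D3(BJ)/def2-SVP in the gas phase is 16.5 kcal/mol below the complex of the two partners, with C7-C3 at 1.70 Å (bond order 0.90), N6-C9 at 1.64 Å (0.91).

That leaves the question of sequence over the whole walk, and the computed answer is that along the path C7-C3 and N6-C9 change together.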